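`C[Si](C)(C)[N:2]=[N+:7]=[N-:4].C/[CH:1]=[CH:8]\CC#N`

We begin with the ring in which the bonds change, the five reacting atoms N2, N7, N4, C8 and C1 at the saddle point of `C[Si](C)(C)[N:2]=[N+:7]=[N-:4].C/[CH:1]=[CH:8]\CC#N>>C[Si](C)(C)[N:2]1[N:7]=[N:4][C@H:8](CC#N)[C@@H:1]1C`.

As drawn, from left to right, this step is a 1,3-dipolar cycloaddition of an azide to an alkene.

Let us read the two sides slowly. On the left, the silicon with its three methyl groups sits on N2, the end of the chain N2, N7, N4. In the alkene, C1 carries a methyl group, and C8 carries a methylene bearing the cyano group. On the right, in `C[C@H:1]1[C@@H:8](CC#N)[N:4]=[N:7][N:2]1[Si](C)(C)C`, the atoms N2, N7, N4, C8 and C1 close a five-membered ring. Two bonds form, N2-C1 and N4-C8. We also see that N2-N7 drops to a single bond, and C1-C8 drops to a single bond. The silicon stays on N2, and the methyl group and the methylene stay on their carbons.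

We have the saddle point and the minima on both sides optimised at B3LYP-D3(BJ)/def2-SVP, and every other level on our board is a single point on those geometries. Now we put our questions. What does going from the geometry's own level to each of the others do to this barrier? How high does the barrier then stand at each level? And what reaction energy goes with each?

The setting, unless another is named: electronic energy, B3LYP-D3(BJ)/def2-SVP, the gas phase, with a barrier measured from the separated molecules.

We start with the level whose name differs from the geometry's own in the basis set alone: with B3LYP-D3(BJ)/def2-SVP as the reference, B3LYP-D3(BJ)/6-31G(d)//B3LYP-D3(BJ)/def2-SVP gives a barrier, counted from the separated molecules, that is 1.1 kcal/mol lower, in electronic energy in the gas phase. Next on the board, with B3LYP-D3(BJ)/def2-SVP as the reference, PBE0-D3(BJ)/def2-TZVP//B3LYP-D3(BJ)/def2-SVP gives a barrier, counted from the separated molecules, that is 4.6 kcal/mol higher, in electronic energy in the gas phase.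

The two remaining levels carry one basis set in their names. For the first of these, with B3LYP-D3(BJ)/def2-SVP as the reference, M06-2X/6-311+G(d,p)//B3LYP-D3(BJ)/def2-SVP gives a barrier, counted from the separated molecules, that is 4.8 kcal/mol higher, in electronic energy in the gas phase. For the second, with B3LYP-D3(BJ)/def2-SVP as the reference, ωB97X-D/6-311+G(d,p)//B3LYP-D3(BJ)/def2-SVP gives a barrier, counted from the separated molecules, that is 5.8 kcal/mol higher, in electronic energy in the gas phase.

Now we write up the barriers themselves, in the same order of levels. The calculation starts us off with a 14.9 kcal/mol barrier at B3LYP-D3(BJ)/def2-SVP in the gas phase, in electronic energy, above the separated molecules. Beside it we put a 13.8 kcal/mol barrier at B3LYP-D3(BJ)/6-31G(d)//B3LYP-D3(BJ)/def2-SVP in the gas phase, in electronic energy, above the separated molecules. Then comes a 19.5 kcal/mol barrier at PBE0-D3(BJ)/def2-TZVP//B3LYP-D3(BJ)/def2-SVP in the gas phase, in electronic energy, above the separated molecules. The next line holds a 19.7 kcal/mol barrier at M06-2X/6-311+G(d,p)//B3LYP-D3(BJ)/def2-SVP in the gas phase, in electronic energy, above the separated molecules. The column closes with a 20.7 kcal/mol barrier at ωB97X-D/6-311+G(d,p)//B3LYP-D3(BJ)/def2-SVP in the gas phase, in electronic energy, above the separated molecules.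

Let us turn to the reaction energies, again level by level. The computed column opens with a -23.4 kcal/mol reaction energy at B3LYP-D3(BJ)/def2-SVP in the gas phase, in electronic energy, between the separate, relaxed molecules of the two sides. Beside it stands a -25.3 kcal/mol reaction energy at B3LYP-D3(BJ)/6-31G(d)//B3LYP-D3(BJ)/def2-SVP in the gas phase, in electronic energy, between the separate, relaxed molecules of the two sides. Then we have a -25.2 kcal/mol reaction energy at PBE0-D3(BJ)/def2-TZVP//B3LYP-D3(BJ)/def2-SVP in the gas phase, in electronic energy, between the separate, relaxed molecules of the two sides. The next line holds a -28.2 kcal/mol reaction energy at M06-2X/6-311+G(d,p)//B3LYP-D3(BJ)/def2-SVP in the gas phase, in electronic energy, between the separate, relaxed molecules of the two sides. The board ends with a -27.9 kcal/mol reaction energy at ωB97X-D/6-311+G(d,p)//B3LYP-D3(BJ)/def2-SVP in the gas phase, in electronic energy, between the separate, relaxed molecules of the two sides.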